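In `N[C:8]1=[CH:6]N[C:9](=O)[O:3]C1>>N[C:8]1([CH:6]2N[C:9]2=O)C[O:3]1`, an amino group sits on C8, a hydrogen and a ring nitrogen sit on C6, and a carbonyl oxygen sits on C9, which also bears that nitrogen and O3. What changes in this step is this: a carbon-carbon bond forms, a carbon-oxygen bond forms, a carbon-oxygen bond breaks and a carbon-carbon double bond becomes a single bond; the class of this step holds steps that start from one molecule, taken from a public data set and computed anew, that share one pattern of such changes with it. In the steps of one class the same bonds change and the same ones share an atom; the members have at most 10 non-hydrogen atoms.

What is the starting molecule? It is a cyclic carbamate, a single ring of six atoms. O3 reaches C8 through a methylene group, and the double bond joins C8 to C6.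

Which bonds change? At C9, the C9-O3 bond breaks and the new bond C9-C6 forms. In the same step, the new bond C8-O3 forms and C8-C6 drops to a single bond. At the saddle point, the reacting atoms C8, C6, C9 and O3 form a ring of four atoms.

What is the product? It holds two new rings of three atoms, joined by the single bond C8-C6. One is an epoxide made of C8, O3 and the methylene carbon, with the amino group on C8. The other is an aziridinone made of C6, C9 and the nitrogen, with the carbonyl oxygen on C9 and a hydrogen on C6.

Measured from the minimum at the reactant end of the path, the two barriers share one level, B3LYP-D3(BJ)/def2-SVP in the gas phase, which also gave geometries and harmonic frequencies; in this class one molecule passes through the saddle point. A barrier with zero-point energy is the electronic barrier plus the change in the energy that vibrations retain at absolute zero. With zero-point energy the barrier of this step reads 90.4 kcal/mol, in electronic energy 93.2 kcal/mol: they differ by the correction, -2.8 kcal/mol. 120 of this class's steps give a median correction of -2.5 kcal/mol; their middle four fifths span -3.4 kcal/mol to -1.7 kcal/mol; the step told here lies inside that range. An estimate for a further step of the class: its electronic barrier with 2.5 kcal/mol taken off, give or take 0.9 kcal/mol; at least four counted steps in five bear that out. 93.2 kcal/mol less 2.5 kcal/mol leaves 90.7 kcal/mol; computed: 90.4 kcal/mol; the gap, 0.3 kcal/mol, lies inside the margin.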